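Start with the bonds made and broken in this reaction, `C[C:2]#[N+:6][CH-:9][C:3](Br)=[C:8](C)[CH3:10]>>C/[CH:2]=[N:6]/[CH:9]=[C:3](/Br)[C:8](C)=[CH2:10]`: H10-C2 has to form and H10-C10 has to break. The step drawn here, read from left to right, is a [1,6] shift of hydrogen from a methyl group, cis to the dipole on the far carbon of the vinyl group, to the nitrile carbon of a C-vinyl nitrile ylide, giving a 2-azatriene. Now read the structures. In the reactant, H10 is bonded to C10, a methyl carbon attached to C8. C2 is the nitrile carbon, triple-bonded to N6. N6 carries the formal positive charge and C9 the formal negative one. Trace the chain C10, C8, C3, C9, N6, C2, and you see that the hydrogen travels from one end of it to the other. What else changes along the way? C10-C8 rises to a double bond, C3-C9 rises to a double bond, C8-C3 drops to a single bond, and C2-N6 drops to a double bond. In the product, neither formal charge remains.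

So what is open? How high is the saddle point between these two structures? Is that height one number, or several, once you change the kind of energy you quote? And where does the step end?

We need a convention for the numbers: the level is ωB97M-V/def2-TZVP//B3LYP-D3(BJ)/def2-SVP in the gas phase, the energies are given in electronic energy and a barrier is counted from the reactant at its lowest located minimum, unless something else is named. On that footing, the computed step has a 13.4 kcal/mol barrier in electronic energy above the reactant at its lowest located minimum at ωB97M-V/def2-TZVP//B3LYP-D3(BJ)/def2-SVP in the gas phase.

Now walk through the kinds of energy, one at a time. What happens when zero-point energy comes in? The step then has an 11.4 kcal/mol barrier in electronic energy with zero-point energy above the reactant at its lowest located minimum at ωB97M-V/def2-TZVP//B3LYP-D3(BJ)/def2-SVP in the gas phase. And enthalpy? Here you get a 10.5 kcal/mol barrier in enthalpy above the reactant at its lowest located minimum at ωB97M-V/def2-TZVP//B3LYP-D3(BJ)/def2-SVP in the gas phase.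

Next comes free energy, with every mode treated as harmonic. The step shows a 13.2 kcal/mol barrier in free energy (harmonic, 1 atm) above the reactant at its lowest located minimum at ωB97M-V/def2-TZVP//B3LYP-D3(BJ)/def2-SVP in the gas phase. You can make the same comparison with the other functional and basis set: the barrier, counted from the reactant at its lowest located minimum, moves by 0.2 kcal/mol when free energy (harmonic, 1 atm) takes the place of electronic energy at B3LYP-D3(BJ)/def2-SVP in the gas phase: the two values count as about the same.

What about the soft vibrations? The treatment of low modes after Grimme gives each vibration an entropy between that of a harmonic oscillator and that of a free rotor, closer to the rotor the softer the vibration, while zero-point energy and enthalpy stay harmonic. With this treatment, the step has a 12.5 kcal/mol barrier in free energy (low modes after Grimme, 1 atm) above the reactant at its lowest located minimum at ωB97M-V/def2-TZVP//B3LYP-D3(BJ)/def2-SVP in the gas phase.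

One choice remains, the standard state. Change it, and the harmonic treatment gives a 13.2 kcal/mol barrier in free energy (harmonic, 1 M) above the reactant at its lowest located minimum at ωB97M-V/def2-TZVP//B3LYP-D3(BJ)/def2-SVP in the gas phase. With low modes after Grimme, the step has a 12.5 kcal/mol barrier in free energy (low modes after Grimme, 1 M) above the reactant at its lowest located minimum at ωB97M-V/def2-TZVP//B3LYP-D3(BJ)/def2-SVP in the gas phase.

Where does the step end, with the former H10 on C2? The step has a -24.0 kcal/mol reaction energy in electronic energy between the minima at the two ends of the path at ωB97M-V/def2-TZVP//B3LYP-D3(BJ)/def2-SVP in the gas phase. The calculation gives a -18.2 kcal/mol reaction energy in electronic energy between the minima at the two ends of the path at B3LYP-D3(BJ)/def2-SVP in the gas phase.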